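On seeing `c12oc(c(c2[c:2]([O-:5])c(CCC)cc1F)C)Cc1ccc(OC)cc1.C=C[CH2:9][Br:3]>>c1(Cc2oc3c([c:2]([O:5][CH2:9]C=C)c(CCC)cc3F)c2C)ccc(OC)cc1.[Br-:3]`, the forecaster pictured O5 attacking C9 from the back side. In kind, the step is an SN2 attack on an alkyl halide by an aryloxide. In the drawn reactants, the substrate supplies O5, which is bonded to ring carbon C2 and bears the formal negative charge. The allyl bromide supplies C9, the methylene carbon between the vinyl group and Br3. O5-C9 forms and C9-Br3 breaks.

The forecaster reasoned that the charge on O5 would spread into the ring system and that the ring fluorine and ring oxygen would draw density away. It judged that this should make O5 much less aggressive than an alkoxide. The forecaster thought that the propyl and methyl groups near the oxygen should cost a little at the transition state. The forecaster expected the vinyl group to bring the barrier below that of a simple alkyl bromide through overlap of its pi system with the orbital at C9, and bromide should be a good leaving group. It reasoned that contacts between the oxide and the allyl hydrogens should be partly lost at the saddle point. It thought that the free energy correction for a tight transition state should add slightly. The forecaster inferred a figure for the barrier from these points. The forecaster expected the step to release energy and the transition state to stand moderately early. It reasoned that C9-Br3 should be stretched beyond its normal length and that O5-C9 should be long, beyond a normal single bond.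

The source of both energies and geometries is the neural network potential OrbMol v2. Barriers count from the two partners' complex, in gas-phase free energy (low modes after Grimme, at 298 K and 1 atm), unless noted. For the step as drawn, the computation shows a barrier of 12.4 kcal/mol. The blind forecast of 11.0 kcal/mol for the barrier ended up 1.4 kcal/mol too low. The path was traced from a single initial conformer.

GFN2-xTB supplied the Wiberg bond orders and the charges. Around C9 the computed structure has a bond order of 0.25 for O5-C9 at the transition state and a bond order of 0.48 for C9-Br3. The ring side of the oxygen carries a bond order of 1.33 for C2-O5. As for the distribution of charge, the substrate has given up charge at the saddle point, and the allyl bromide has taken up charge at the transition state. The geometry at the reacting carbon has O5-C9-Br3 at 164° at the saddle.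

The bromine side shows C9-Br3 measuring 1.97 Å at the start of the path and C9-Br3 measuring 2.44 Å in the transition structure. The guess of 2.32 Å for C9-Br3 turned out 0.12 Å too short. The oxygen side shows O5-C9 of length 1.45 Å at the end of the path and O5-C9 measuring 2.12 Å in the transition state. The forecast of 2.03 Å for O5-C9 was 0.09 Å too short. The potential was built to copy ωB97M-V in def2-TZVPD.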